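In `C=C[C:2](=[O:8])[CH:3](N)[C:9](C)(C)C>>C=C[C:2]1([C:9](C)(C)C)[O:8][CH:3]1N`, the reactant is an open-chain ketone: its carbonyl carbon C2, double-bonded to O8, carries a vinyl group on one side and on the other the carbon C3, which holds an amino group, one hydrogen and a tert-butyl group attached through its quaternary carbon C9. In this step, as in every member of its class, a carbon-carbon bond forms, a carbon-oxygen bond forms, a carbon-carbon bond breaks and a carbon-oxygen double bond becomes a single bond; the members are steps that start from one molecule, all from two public data sets and recomputed here. Of a structure only the changing bonds, and which of them have an atom in common, decide on membership; 10 non-hydrogen atoms is the largest member's size. The four substituents of C3 all differ, and neither C2 nor C9 bears a hydrogen. The three remaining bonds of C9 go to methyl groups, and the nitrogen of the amino group has C3 as its one carbon neighbour. The carbon-carbon double bond of the vinyl group stands directly next to the carbonyl group and is conjugated with it. Four bonds change, all among C2, C3, C9 and O8. The C9-C3 bond breaks and the C9-C2 bond forms, which carries the tert-butyl group across to the adjacent carbon. In the same step the C3-O8 bond forms and C2-O8 drops to a single bond. At the saddle point the reacting atoms make up a ring of four atoms: C2, O8, C3 and C9. New in the product `C=C[C:2]1([C:9](C)(C)C)[O:8][CH:3]1N` is a three-membered ring of C2, O8 and C3: C2 now bears the vinyl and tert-butyl groups, C3 the amino group and a hydrogen. Both barriers are electronic energies in the gas phase, counted from the minimum at the reactant end of the path, on geometries from B3LYP-D3(BJ)/def2-SVP. 57.2 kcal/mol at B3LYP/def2-SVP, 56.3 kcal/mol at B3LYP-D3(BJ)/def2-SVP: this step's barrier moves by -0.9 kcal/mol between the two. Over 119 steps of the class, computed alike, that change has a median of -0.1 kcal/mol; its middle eight tenths run from -1.0 kcal/mol to +0.4 kcal/mol: this step lies inside that span. In the median the class hardly moves, by -0.1 kcal/mol: what matters is the allowance; the barrier at B3LYP-D3(BJ)/def2-SVP of a next step computed alike is estimated by its barrier at B3LYP/def2-SVP with the class's median added, give or take 0.9 kcal/mol: eight of ten or more of the counted steps lay inside. If nothing is added, this step's barrier at B3LYP/def2-SVP is 0.9 kcal/mol off the one at B3LYP-D3(BJ)/def2-SVP; adding the median gives 57.1 kcal/mol and leaves 0.8 kcal/mol: within the allowance. This step belongs to the 119 steps counted.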